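In `C[C:5]1=[N+:3]([O-:4])CCC1.c1cc([C:1]#[CH:6])co1>>C[C@:5]12CCC[N:3]1[O:4][CH:6]=[C:1]2c1ccoc1`, two bonds have to be made: C5-C1 and O4-C6. C5-N3 drops to a single bond, and C1-C6, a triple bond on the left, stands as a double bond on the right. On the left, C5 carries a methyl group and is joined to N3, which bears the positive formal charge and holds O4 with the negative one. C1 carries the furan ring, and C6 is the alkyne carbon that bears hydrogen. On the right, both formal charges are gone. The step drawn here, read from left to right, is a 1,3-dipolar cycloaddition of a nitrone to an alkyne. At the saddle point the reacting atoms form a ring of five atoms. That saddle point and the minima on both sides were optimised at B3LYP-D3(BJ)/def2-SVP, and each further level in this account is a single point on those geometries. How high is the barrier at the geometry's own level, and what reaction energy comes with it? How far do the two numbers differ when the same structures are taken to other basis sets and other functionals, and in which direction? The setting, unless another is named: electronic energy, B3LYP-D3(BJ)/def2-SVP, the gas phase, with a barrier measured from the separated molecules. For the step as drawn, the calculation arrives at an 8.8 kcal/mol barrier above the separated molecules, in electronic energy at B3LYP-D3(BJ)/def2-SVP in the gas phase. Its two ends are related by a reaction energy of -46.0 kcal/mol between the separate, relaxed molecules of the two sides, in electronic energy at B3LYP-D3(BJ)/def2-SVP in the gas phase.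

Two single points keep the functional of the geometry's level and exchange the basis set. The first of them yields an 8.2 kcal/mol barrier above the separated molecules, in electronic energy at B3LYP-D3(BJ)/6-31G(d)//B3LYP-D3(BJ)/def2-SVP in the gas phase. Its counterpart for the whole step is a reaction energy of -47.9 kcal/mol between the separate, relaxed molecules of the two sides, in electronic energy at B3LYP-D3(BJ)/6-31G(d)//B3LYP-D3(BJ)/def2-SVP in the gas phase. What is the shift in the barrier here? With B3LYP-D3(BJ)/def2-SVP as the reference, B3LYP-D3(BJ)/6-31G(d)//B3LYP-D3(BJ)/def2-SVP moves the barrier, counted from the separated molecules, by no more than 0.6 kcal/mol, in electronic energy in the gas phase: the two values count as about the same. The second single point yields a 13.9 kcal/mol barrier above the separated molecules, in electronic energy at B3LYP-D3(BJ)/def2-TZVP//B3LYP-D3(BJ)/def2-SVP in the gas phase. For the whole step it comes with a reaction energy of -38.5 kcal/mol between the separate, relaxed molecules of the two sides, in electronic energy at B3LYP-D3(BJ)/def2-TZVP//B3LYP-D3(BJ)/def2-SVP in the gas phase. The shift in this case is plain: with B3LYP-D3(BJ)/def2-SVP as the reference, B3LYP-D3(BJ)/def2-TZVP//B3LYP-D3(BJ)/def2-SVP gives a barrier, counted from the separated molecules, that is 5.1 kcal/mol higher, in electronic energy in the gas phase.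

Another functional now enters, with the basis set of the first single point, and the calculation reports a 10.3 kcal/mol barrier above the separated molecules, in electronic energy at M06-2X/6-31G(d)//B3LYP-D3(BJ)/def2-SVP in the gas phase. The two ends of the step are then related by a reaction energy of -52.0 kcal/mol between the separate, relaxed molecules of the two sides, in electronic energy at M06-2X/6-31G(d)//B3LYP-D3(BJ)/def2-SVP in the gas phase. Set beside the geometry's own level, this gives a shift of its own: with B3LYP-D3(BJ)/def2-SVP as the reference, M06-2X/6-31G(d)//B3LYP-D3(BJ)/def2-SVP gives a barrier, counted from the separated molecules, that is 1.5 kcal/mol higher, in electronic energy in the gas phase. The last level pairs a further functional with the basis set of the second single point, and there the structures yield an 11.7 kcal/mol barrier above the separated molecules, in electronic energy at PBE0-D3(BJ)/def2-TZVP//B3LYP-D3(BJ)/def2-SVP in the gas phase. The whole step at this point carries a reaction energy of -46.7 kcal/mol between the separate, relaxed molecules of the two sides, in electronic energy at PBE0-D3(BJ)/def2-TZVP//B3LYP-D3(BJ)/def2-SVP in the gas phase. The remaining shift closes the series: with B3LYP-D3(BJ)/def2-SVP as the reference, PBE0-D3(BJ)/def2-TZVP//B3LYP-D3(BJ)/def2-SVP gives a barrier, counted from the separated molecules, that is 2.9 kcal/mol higher, in electronic energy in the gas phase.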